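The forecaster could see the two drawn reactants, the drawn product, the list of bonds that change, and the level and medium of the calculation; it could see no energy, no length and no bond order. The reaction is `C[NH:7][C:5]1(O)C[CH2:3]1.[CH2:2]=[CH2:6]>>C/[N:7]=[C:5](/O)C[CH2:3][CH2:6][CH3:2]`, and partner A is `C[NH:7][C:5]1(O)C[CH2:3]1`, which bears C3, C5, N7 and H7, and partner B is `[CH2:2]=[CH2:6]`, which bears C2 and C6. Read off the drawings, partner A is a three-membered carbon ring in which C5 carries a hydroxyl group and a methylamino group, and C3 is a methylene member of that ring. Partner B has nothing but its double bond between C2 and C6. Two bonds form and two bonds break as drawn. C2-H7 forms and C3-C6 forms. N7-H7 breaks and C3-C5 breaks, so the small ring opens. The bond C5-N7 rises to a double bond and C6-C2 drops to a single bond. The atoms H7, N7, C5, C3, C6 and C2 lie in a ring of six at the transition state.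

From this the forecaster reasoned that the electrons would move round the six-membered ring in one motion, as a group transfer in which the small ring plays the part of a double bond. It reasoned that the opening of the ring and the new bonds to carbon should make the reaction release energy, so that the saddle point should not lie close to the product. The forecaster judged the transfer itself to be demanding, since an amine hydrogen would have to move to an alkene without any helping group while a carbon-carbon single bond would have to give way. The barrier was therefore expected to lie somewhat above that of an ordinary transfer of this type. For the geometry, the forecaster pictured the new carbon-carbon bond as still long and only partly made, and it pictured the bond from nitrogen to hydrogen as clearly stretched. With carbon-carbon bonding and hydrogen transfer both thought to be about midway, the position of the transition state was guessed to be central.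

The geometry comes next. The located saddle point has a single imaginary frequency of 668i cm-1, and the path has a single stage. The calculation gives C2-H7 at 1.61 Å and C3-C6 at 2.32 Å and N7-H7 at 1.14 Å and C3-C5 at 2.13 Å at the transition state. For reference, the bonds to be broken start from an N7-H7 distance of 1.02 Å at the reactant end of the path and a C3-C5 distance of 1.50 Å, and the bonds to be made end at a C2-H7 distance of 1.10 Å at the product end of the path and a C3-C6 distance of 1.53 Å. How far each bond has come is a matter of bond order, and here by bond order is meant the Wiberg bond order in the IAO basis, by charge the IAO charge, at B3LYP-D3(BJ)/def2-SVP. On that scale C3-C5 has covered 67% of the way to its product bond order at the transition state, whereas N7-H7 has covered 31% of the way to its product bond order. For the two bonds being made, C3-C6 has covered 41% of the way to its product bond order and C2-H7 has covered 27% of the way to its product bond order. As for the breaking pair, at the transition state, N7-H7 is less advanced than C3-C5, and along the path C3-C5 changes before C2-H7. Over the whole set, on average the four forming and breaking bonds stand at 41% of their change in bond order at the transition state. The motion across the saddle is distributed differently: C2-H7 makes up 64% of the stretching of the four forming and breaking bonds in the imaginary mode, and N7-H7 makes up 26% of the stretching of the four forming and breaking bonds in the imaginary mode. Electron density moves between the partners as well, since partner A has given up 0.18 e of charge at the transition state; on the orbital side, the gap from the HOMO of partner B to the LUMO of partner A at B3LYP-D3(BJ)/def2-SVP, 9.0 eV, is larger than the gap from the HOMO of partner A to the LUMO of partner B at B3LYP-D3(BJ)/def2-SVP, 6.1 eV.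

Only now does the question of height arise. As a convention, what follows is electronic energy at ωB97M-V/def2-TZVP on geometries from B3LYP-D3(BJ)/def2-SVP in the gas phase wherever nothing else is named, with each barrier counted from the complex of the two partners. The calculation gives a barrier of 48.8 kcal/mol in electronic energy above the complex of the two partners at ωB97M-V/def2-TZVP//B3LYP-D3(BJ)/def2-SVP in the gas phase. The choice of functional is part of the answer: the same saddle point gives a barrier in electronic energy above the complex of the two partners in the gas phase of 40.8 kcal/mol at B3LYP-D3(BJ)/def2-SVP, 48.3 kcal/mol at M06-2X/def2-TZVP and 48.8 kcal/mol at ωB97M-V/def2-TZVP. Beyond the saddle the path ends with a reaction energy of -48.2 kcal/mol in electronic energy between the minima at the two ends of the path at ωB97M-V/def2-TZVP//B3LYP-D3(BJ)/def2-SVP in the gas phase.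

The items of the forecast can then be taken in turn. On the carbon-carbon distance: the blind forecast of 2.20 Å for C3-C6 at the transition state came out 0.12 Å too short, which counts as a hit. On the bond from nitrogen to hydrogen: the forecast of 1.25 Å for N7-H7 came out 0.11 Å too long, which counts as a hit. On the position of the saddle point: the blind forecast that the transition state would be central holds: the saddle point is central. On the height: the blind forecast of 41.0 kcal/mol for the barrier in electronic energy above the complex of the two partners at ωB97M-V/def2-TZVP//B3LYP-D3(BJ)/def2-SVP in the gas phase came out 7.8 kcal/mol too low.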